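`[CH:7]#[N+:6][CH2-:4].C1CC1[CH:8]=[CH2:5]>>C1CC1[C@@H:8]1[CH:7]=[N:6][CH2:4][CH2:5]1`

`[CH:7]#[N+:6][CH2-:4].N#CC[CH:8]=[CH2:5]>>N#CC[C@H:8]1[CH:7]=[N:6][CH2:4][CH2:5]1`

One class holds both reactions shown: taken from left to right as drawn, either one is a 1,3-dipolar cycloaddition of a nitrile ylide to an alkene.

In both reactions the left-hand side holds the same nitrile ylide, in which N6 links the hydrogen-bearing carbon C7 to the methylene carbon C4, and a terminal alkene whose double bond joins C8 to C5. Each right-hand side is one molecule, a five-membered ring with one nitrogen atom. In both, that ring has two bonds absent from the left-hand side, C7-C8 and C4-C5, and C8-C5 drops to a single bond. The triple bond at N6 is gone, a double bond between C7 and N6 stands in the ring, and the formal charges on N6 and C4 are gone. The one group that is changed stands directly on C8, an atom whose bonds change, on both sides: a cyclopropyl group in the cyclopropyl member, and in the cyanomethyl member a cyanomethyl group, whose cyano group is separated from C8 by one methylene carbon.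

The reaction energies compared come from the single level B3LYP-D3(BJ)/def2-SVP, for the gas phase; right-hand side less left-hand side, taken between the separate, relaxed molecules of the two sides: that is either member's reaction energy; a difference of 1.0 kcal/mol or less is too close to call; above that, the lower reaction energy is the more negative or less positive one; neither kind of energy has structures of its own: structures and harmonic frequencies are those of B3LYP-D3(BJ)/def2-SVP; in the zero-point-corrected energy each molecule's electronic energy is raised by the zero-point energy of its harmonic vibrations.

The reaction energies in electronic energy are -69.1 kcal/mol (the cyclopropyl member) and -70.5 kcal/mol (the cyanomethyl member); the cyanomethyl member's reaction energy is the lower of the two, by 1.4 kcal/mol.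

The cyclopropyl member's reaction energy in the zero-point-corrected energy amounts to -62.5 kcal/mol, the cyanomethyl member's to -64.0 kcal/mol; the difference comes to 1.5 kcal/mol, and the lower value belongs to the cyanomethyl member.

Run the cyanomethyl member's reaction forwards and the cyclopropyl member's backwards, on paper: the energy of that exchange is the cyanomethyl member's reaction energy less the cyclopropyl member's.

On going from electronic energy to the zero-point-corrected energy the reaction energy of the cyclopropyl member shifts by +6.6 kcal/mol, the one of the cyanomethyl member by +6.5 kcal/mol; the difference between the two changes by 0.1 kcal/mol, from -1.4 kcal/mol to -1.5 kcal/mol.

From 315 reactions of this class 328 pairs were formed and counted: the median shift of a reaction energy is 6.1 kcal/mol in size, the median change of a difference 0.2 kcal/mol; eight in ten differences change by 0.4 kcal/mol or less; a lower member is named in electronic energy in 225 pairs; in the zero-point-corrected energy that member stays lower in 219, gives way in none, and the call is too close in 6; this pair was itself counted for the class.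

If a further pair from the class is to be judged, carry the difference in electronic energy over unchanged; eight times out of ten the difference in the zero-point-corrected energy lies within 0.4 kcal/mol of that; in 219 of the 225 ranked pairs the lower member stays the same; a difference changes by 0.2 kcal/mol in the median, a reaction energy on its own shifts by 6.1 kcal/mol: at least twice as much; agreement between the two settings is counted; the accuracy of the harmonic treatment is a separate matter.

Held against that rule, this pair's difference changes by 0.1 kcal/mol, within the rule's 0.4 kcal/mol; the ranking is the same both times: the cyanomethyl member lies lower in electronic energy and in the zero-point-corrected energy.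

How often such an estimate holds was counted on some computed cases of the class; for further cases it may hold less often.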